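`n1[n:5][cH:2][cH:7][cH:4][cH:3]1`

Three atoms make up the ring in which the bonds change at the saddle point: the hydrogen H7 and the two neighbouring ring carbons C7 and C4. The reactant is the six-membered ring `n1[n:5][cH:2][cH:7][cH:4][cH:3]1`, in which C7 carries H7 and lies between C2 and C4. In the product `N1=[CH:3][CH2:4][C+:7]=[CH:2][N-:5]1` the hydrogen stands on C4. The bond C7-H7 breaks and the bond C4-H7 forms, both in the same step. As drawn, C4 then carries two hydrogens, C7 carries none and bears a formal positive charge, and N5 bears a formal negative charge. The whole step is `n1[n:5][cH:2][cH:7][cH:4][cH:3]1>>N1=[CH:3][CH2:4][C+:7]=[CH:2][N-:5]1`.

The saddle point and the minima on both sides of it were optimised at B3LYP-D3(BJ)/def2-SVP in the gas phase; the two other levels considered for this case are single points on those structures. Two questions are open for a reader who meets such a barrier in a paper. How high is the climb for this hydrogen shift? By how much does the number move when the level is changed? On the convention, what follows is electronic energy at B3LYP-D3(BJ)/def2-SVP in the gas phase wherever nothing else is named, with each barrier counted from the minimum at the reactant end of the path.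

For the climb, the calculation gives a barrier of 98.0 kcal/mol in electronic energy above the minimum at the reactant end of the path at B3LYP-D3(BJ)/def2-SVP in the gas phase. The first of the two other functionals gives a barrier of 99.8 kcal/mol in electronic energy above the minimum at the reactant end of the path at M06-2X/def2-TZVP//B3LYP-D3(BJ)/def2-SVP in the gas phase. The second gives a barrier of 98.8 kcal/mol in electronic energy above the minimum at the reactant end of the path at ωB97M-V/def2-TZVP//B3LYP-D3(BJ)/def2-SVP in the gas phase.

The reaction energies are taken in the same order of levels. The calculation gives a reaction energy of 81.6 kcal/mol in electronic energy between the minima at the two ends of the path at B3LYP-D3(BJ)/def2-SVP in the gas phase. Next comes a reaction energy of 87.2 kcal/mol in electronic energy between the minima at the two ends of the path at M06-2X/def2-TZVP//B3LYP-D3(BJ)/def2-SVP in the gas phase. The third value is a reaction energy of 87.7 kcal/mol in electronic energy between the minima at the two ends of the path at ωB97M-V/def2-TZVP//B3LYP-D3(BJ)/def2-SVP in the gas phase.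

There remain the shifts of the barrier against the level of the geometries. According to the calculation, going from B3LYP-D3(BJ)/def2-SVP to M06-2X/def2-TZVP//B3LYP-D3(BJ)/def2-SVP, in electronic energy in the gas phase, raises the barrier, counted from the minimum at the reactant end of the path, by 1.8 kcal/mol. For the other functional, going from B3LYP-D3(BJ)/def2-SVP to ωB97M-V/def2-TZVP//B3LYP-D3(BJ)/def2-SVP, in electronic energy in the gas phase, moves the barrier, counted from the minimum at the reactant end of the path, by 0.8 kcal/mol, which counts as about the same.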